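The question is which bonds change in `[H]/N=[C:5]1/[N:3]=[CH:7]N=[C:2]1C>>C[C:2]1=N[C@H:7]1[N:3]=[C:5]=N`, and what barrier this step carries. Its class: steps of two public data sets, computed anew, in which bonds between the same elements form, break and change their order in the same pattern. C2 carries the methyl group and is doubly bonded to the unlabelled ring nitrogen. C7 carries one hydrogen and stands between that same nitrogen and N3, with a single bond to the former and a double bond to the latter. C5 carries the imine group, a double bond to a nitrogen outside the ring that bears one hydrogen, and has single bonds to N3 and to C2. The reactant is thus a neutral five-membered ring of three carbons and two nitrogens. C2 and C7 are not bonded to each other in it: the unlabelled nitrogen stands between them. The neighbours of C7 are two nitrogens and a hydrogen, and those of C5 are two nitrogens and C2. The step breaks C5-C2, the ring bond between the carbon with the methyl group and the carbon with the imine group. C2-C7 forms. C5-N3 rises to a double bond, and C7-N3 drops to a single bond. No hydrogen changes its atom, and the methyl group stays on C2. At the saddle point the reacting atoms C2, C5, N3 and C7 form a ring of four atoms. New in the product is a three-membered ring of C2, C7 and the unlabelled nitrogen, with N3 as a substituent on C7, and C5 now bears two double bonds, one to N3 and one to the nitrogen with its hydrogen. Geometries from B3LYP-D3(BJ)/def2-SVP; on them electronic energies in the gas phase, barriers from the minimum at the reactant end of the path. 77.7 kcal/mol at B3LYP/def2-SVP, 78.9 kcal/mol at B3LYP-D3(BJ)/def2-SVP: this step's barrier moves by +1.2 kcal/mol between the two. The 135 steps of its class computed alike show -0.6 kcal/mol in the median for that change, eight of ten between -1.4 kcal/mol and +0.3 kcal/mol: this step lies over the upper end of that span. The barrier at B3LYP/def2-SVP with the class's median added came within 0.9 kcal/mol of the barrier at B3LYP-D3(BJ)/def2-SVP in eight of ten or more of these steps: allow for as much on a next step of the class. This step's own sum, 77.1 kcal/mol, misses its barrier at B3LYP-D3(BJ)/def2-SVP by 1.8 kcal/mol: more than the allowance; with nothing added the two barriers lie 1.2 kcal/mol apart; this step is itself among the 135 steps counted.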